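In `[N-:7]=[N+:1]=[O:8].Fc1ccc([C:5]#[CH:3])cc1>>Fc1ccc(-[c:5]2[o:8][n:1][n:7][cH:3]2)cc1`, the alkyne carbon C5 bears a para-fluorophenyl group and the alkyne carbon C3 bears a hydrogen, while the three-atom partner carries no substituent on either end. As drawn, from left to right, this step is a 1,3-dipolar cycloaddition of nitrous oxide to an alkyne. Nitrous oxide, `[N-:7]=[N+:1]=[O:8]`, is drawn as an open chain of three atoms: N7 at one end with a formal negative charge, N1 in the centre with a formal positive charge, O8 at the other end, and a double bond on each side of N1. The partner `Fc1ccc([C:5]#[CH:3])cc1` is a terminal alkyne, with C5 and C3 joined by a triple bond and the aryl ring attached through C5. Two bonds form between the molecules: O8-C5 joins the oxygen end to the aryl-bearing carbon, and N7-C3 joins the nitrogen end to the carbon bearing hydrogen. The bonds O8-N1, N1-N7 and C5-C3 stand in the product as ring bonds. What is new in `Fc1ccc(-c2cnno2)cc1` is a neutral ring of five atoms, with the para-fluorophenyl group on its carbon next to oxygen. Both barriers count from the separated molecules, at B3LYP-D3(BJ)/def2-SVP in the gas phase, with geometries and harmonic frequencies of that level; in this class two molecules meet at the saddle point. To the electronic barrier is added the change in zero-point energy, the energy that a molecule's vibrations keep even at absolute zero. This step's barrier: 23.2 kcal/mol in electronic energy, 23.7 kcal/mol with zero-point energy; the correction is +0.5 kcal/mol. Among 119 steps of this class the correction runs from +0.5 kcal/mol to +0.7 kcal/mol in four cases of five, with +0.6 kcal/mol as its median; the step told here lies at the lower end of that range. Expect a further step's barrier with zero-point energy to be its electronic barrier plus 0.6 kcal/mol, with a margin of 0.1 kcal/mol, as in at least four of five counted steps of the class. On this step the rule predicts 23.8 kcal/mol, the calculation finds 23.7 kcal/mol, 0.1 kcal/mol away, inside the margin.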